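Start with what sits around the reacting atoms. In the azide `[N-:9]=[N+:5]=[N:7]c1ccc(C(F)(F)F)cc1`, N7 carries the aryl ring, which has a trifluoromethyl group opposite the nitrogen; N5 is the central nitrogen and N9 the free end. In the alkene `C/[CH:3]=[CH:6]/OC`, C6 bears the methoxy group and C3 the methyl group, on opposite sides of the double bond. To reach `CO[C@H:6]1[C@H:3](C)[N:9]=[N:5][N:7]1c1ccc(C(F)(F)F)cc1`, N7-C6 forms and N9-C3 forms, and C6-C3 and N5-N7 each drop to a single bond. The reacting atoms form a ring of five atoms at the transition state.

From the structures, the forecaster reasoned that bending the azide and pyramidalising the alkene should cost energy. It reasoned that the methoxy group pushes electrons into the alkene while the trifluoromethyl group pulls them out of the azide, so that this pairing should ease the climb. The methyl group on C3 was expected to add a slight cost only. For the reaction energy, the forecaster argued that trading two pi bonds for two sigma bonds should release energy, but that giving up the conjugation of both partners should keep the release moderate.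

A word on conventions: unless something else is named, an energy here is an electronic energy at ωB97M-V/def2-TZVP on geometries from B3LYP-D3(BJ)/def2-SVP in the gas phase, and a barrier is counted from the separated molecules. For this saddle point the calculation finds an 18.4 kcal/mol barrier in electronic energy above the separated molecules at ωB97M-V/def2-TZVP//B3LYP-D3(BJ)/def2-SVP in the gas phase. On the height of the climb, the blind forecast of 18.0 kcal/mol for the barrier in electronic energy above the separated molecules at ωB97M-V/def2-TZVP//B3LYP-D3(BJ)/def2-SVP in the gas phase lies 0.4 kcal/mol under the calculated value and counts as a hit. The blind forecast of -25.0 kcal/mol for the reaction energy in electronic energy between the separate, relaxed molecules of the two sides at ωB97M-V/def2-TZVP//B3LYP-D3(BJ)/def2-SVP in the gas phase lies 9.6 kcal/mol over the calculated value.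

That first figure is only one way to quote this barrier. With vibrations included, going from electronic energy to electronic energy with zero-point energy at B3LYP-D3(BJ)/def2-SVP in the gas phase moves the barrier, counted from the separated molecules, by 0.7 kcal/mol, which counts as about the same. Likewise, going from electronic energy to enthalpy at B3LYP-D3(BJ)/def2-SVP in the gas phase moves the barrier, counted from the separated molecules, by 0.5 kcal/mol, which counts as about the same. The next kind of energy is another matter: going from electronic energy to free energy (harmonic, 1 atm) at B3LYP-D3(BJ)/def2-SVP in the gas phase raises the barrier, counted from the separated molecules, by 12.6 kcal/mol. The soft vibrations can also be handled after Grimme: each vibration's entropy is placed between that of a harmonic oscillator and that of a free rotor, the softer ones closer to the rotor, while zero-point energy and enthalpy stay harmonic. Treated that way, the same saddle point shows a 32.5 kcal/mol barrier in free energy (low modes after Grimme, 1 atm) above the separated molecules at ωB97M-V/def2-TZVP//B3LYP-D3(BJ)/def2-SVP in the gas phase. The standard state remains, and with harmonic modes the result is a 29.1 kcal/mol barrier in free energy (harmonic, 1 M) above the separated molecules at ωB97M-V/def2-TZVP//B3LYP-D3(BJ)/def2-SVP in the gas phase.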